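`C/[N+:1]([CH2-:8])=[CH:7]/[C:3](C)=O.C[C:4]#[C:9]CO`

The nitrogen N1 of the first partner carries a methyl group and a formal positive charge, and it stands between two carbons. C8 is a methylene end with a formal negative charge. C7 is joined to N1 by a double bond and bears one hydrogen and a carbonyl group, whose carbon C3 also holds a methyl group. The second partner is an alkyne with two different ends: C4 bears a methyl group, and C9 bears a hydroxymethyl group. Each of these two alkyne carbons holds one substituent and no hydrogen.

The reaction as drawn is `C/[N+:1]([CH2-:8])=[CH:7]/[C:3](C)=O.C[C:4]#[C:9]CO>>C[N:1]1[CH2:8][C:4](C)=[C:9](CO)[C@H:7]1[C:3](C)=O`. As drawn, from left to right, this step is a 1,3-dipolar cycloaddition of an azomethine ylide to an alkyne. Reading the two sides against each other, C7-C9 and C8-C4 are the two new bonds. C9-C4 is a triple bond in the alkyne and a double bond in the drawn product, and N1-C7 goes from a double bond to a single bond. The product holds a five-membered ring with one nitrogen and carries no formal charges. In that ring, C7 keeps its hydrogen and its carbonyl group and is a stereocentre, C8 is a ring methylene group between N1 and C4, and the methyl and hydroxymethyl groups stay on C4 and C9. In the transition state, the carbonyl group at C3 is s-cis to the reacting N1-C7 double bond beside it.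

Unless something else is named, barriers are counted from the complex of the two partners and given in electronic energy, in the gas phase, at B3LYP-D3(BJ)/def2-SVP. The bond orders are of Wiberg's kind, in the IAO basis. The path has a single stage. The atoms to watch along this path are the pairs C7 with C9 and C8 with C4. For these two pairs, 25% of the way along the stretch of the path in which the bonds change, the electronic energy at B3LYP-D3(BJ)/def2-SVP in the gas phase lies 10.8 kcal/mol above the complex of the two partners; C7-C9 measures 2.59 Å (bond order 0.15), C8-C4 measures 2.32 Å (0.24).

Where does the transition state lie? The transition state comes at 29% of the stretch of the path in which the bonds change. How high does it stand? The calculation gives a barrier of 11.0 kcal/mol above the complex of the two partners, in electronic energy at B3LYP-D3(BJ)/def2-SVP in the gas phase. Beside it stands a barrier of 12.5 kcal/mol above the complex of the two partners, in electronic energy at ωB97M-V/def2-TZVP//B3LYP-D3(BJ)/def2-SVP in the gas phase. How far have the bond changes come at this saddle point? Judged by how far the bond changes have come at the transition state, 24% on average (under 40% early, over 60% late), the transition state is early; the per cent of the stretch says where it lies on the way, which is another measure.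

Turning once again to C7-C9 and C8-C4, 99% of the way along the stretch of the path in which the bonds change, the electronic energy at B3LYP-D3(BJ)/def2-SVP in the gas phase lies 41.9 kcal/mol below the complex of the two partners; C7-C9 measures 1.59 Å (bond order 0.93), C8-C4 measures 1.53 Å (0.98). At 99% of that stretch the path is not yet at its end: the energy there lies 20.0 kcal/mol above the minimum at the product end of the path. The step as a whole has a reaction energy of -61.9 kcal/mol between the minima at the two ends of the path, in electronic energy at B3LYP-D3(BJ)/def2-SVP in the gas phase.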